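`c1c(c(C([c:4]2[c:3]([n:1]c(s2)N)-[c:2]2[cH:9]ccc[c:8]2[Cl:5])=[O:6])ccc1)Cl`

The moving part is the bond C2-C3, which joins a chlorinated benzene ring, through C2, to a thiazole ring, through C3; on that thiazole, C4 holds an aroyl group and the carbon between sulfur and N1 holds an amino group: `c1c(c(C([c:4]2[c:3]([n:1]c(s2)N)-[c:2]2[cH:9]ccc[c:8]2[Cl:5])=[O:6])ccc1)Cl`. Next to the axis, C9 bears a hydrogen, C8 bears a chlorine, N1 is bare and C4 bears an acyl carbon. No bond forms or breaks: this is a turn about the bond linking two aromatic rings, through the plane. In the flat form C8 lines up with N1, and C9 with C4. Both energies and geometries rest on the neural network potential OrbMol v2.

The forecaster began from the bond joining the chlorinated benzene ring to the thiazole and judged that the ring planes would start well twisted, though the thiazole splays its outer bonds and thereby eases ortho contacts compared with a true biphenyl. It saw C3 flanked by unlike neighbours, the bare ring nitrogen N1 and C4 with its bulky aroyl group. At the flat geometry it placed Cl5 beside N1, a tight contact with lone-pair repulsion but no severe clash. It judged that H9 pressed against the carbonyl carbon on C4 would cost about as much, since the ketone wanted to stay conjugated with the electron-rich aminothiazole. That ketone, it reasoned, probably kept its oxygen near the sulfur, which aimed its chlorophenyl ring at the moving ring, and the aroyl group would have to twist or bend away on the approach to flatness, giving up part of that conjugation. Conjugation gained between the rings looked like a small refund, as the chlorinated ring was a poor partner and bond angles had to distort, while the face-to-edge contact between the aryl rings at the minimum would be lost. It therefore settled on a wide starting twist and a moderate barrier, well below the much harsher passage that would put the chlorine beside the aroyl group.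

What does the passage cost? Gas-phase electronic energy is meant, measured from the first minimum, where nothing else is named. The path crosses a saddle point 10.6 kcal/mol above the start in electronic energy. The barrier belongs to one starting conformer. The same crossing carries 11.4 kcal/mol as the free energy of activation at 298 K (low modes treated after Grimme). The potential stands in for ωB97M-V in def2-TZVPD.

How do the two ends compare? The end lies at 0.4 kcal/mol in electronic energy against the start, which counts as level; in free energy at 298 K, end minus start is 0.0 kcal/mol.

How does the geometry travel along the path? The twist of one ring against the other moves from about 60° through 4° at the saddle to about 70°. The torsion angle C8-C2-C3-C4 is -173° at the saddle point. Which contacts mark the crossing? Where C8 passes N1, the nearest approach is Cl5···N1 at 2.84 Å. Where C9 passes C4, the nearest approach is H9···O6 at 1.97 Å. What happens at the bond itself and at the angle beside it? C2-C3 is 1.48 Å in the form it leaves, 1.49 Å in the transition structure and 1.48 Å in the form it reaches. The angle C9-C2-C3 is 118° in the form it leaves, 119° at the saddle and 120° in the form it reaches.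

How did the forecast fare? For the barrier in electronic energy the forecast was 7.5 kcal/mol, 3.1 kcal/mol too low. On the twist at the start the forecaster named 56°, which is about 4° too narrow. Only this passage was computed, not the one that brings C8 past C4.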